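As drawn, the reacting nitrogen carries a methyl group, and the reacting carbon next to it carries a methyl group and one hydrogen, in the reaction `C[C@@H]1[N:8](C)[C@@H:7]1C>>C[C@@H]1[NH+:8](C)[C-:7]1C`. The class of this step gathers steps that start from one molecule, drawn from two public data sets and recomputed at one level, in each of which, as here, a hydrogen-nitrogen bond forms and a carbon-hydrogen bond breaks. Of a structure only the changing bonds, and which of them have an atom in common, decide on membership; 9 non-hydrogen atoms is the largest member's size.

The reactant, `C[C@@H:7]1[C@H](C)[N:8]1C`, is a trimethylaziridine: a saturated three-membered ring of one nitrogen and two carbons, with a methyl group on each ring atom. N8 is the ring nitrogen; it has three bonds, to its methyl group, to C7 and to the unlabelled ring carbon, and it is neutral and bears no hydrogen. C7 has four bonds, to N8, to the unlabelled ring carbon, to its methyl group and to H7. C7 and N8 are neighbours in the ring. H7 is the atom common to the two changing bonds: C7-H7 breaks and N8-H7 forms. In the product, `C[C-:7]1[C@H](C)[NH+:8]1C`, N8 bears the former H7 as its fourth bond and a formal positive charge, while C7 has three bonds, no hydrogen and a formal negative charge. These two formal charges are the only ones in the drawing of the product, and they stand on bonded atoms; the drawing of the reactant has none.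

Measured from the minimum at the reactant end of the path, the two barriers share one level, B3LYP-D3(BJ)/def2-SVP, which also gave geometries and harmonic frequencies; the gas counts as ideal, 1 atm, 298.15 K; in this class one molecule passes through the saddle point. From electronic to Gibbs free energy a barrier adds three changes: zero-point energy, thermal enthalpy, and entropy times minus the temperature. This step's barrier goes from 78.9 kcal/mol in electronic energy to 75.1 kcal/mol in free energy: by -3.8 kcal/mol. One molecule keeps its translation and nearly all its rotation: the entropy term alone comes to -0.3 kcal/mol. 197 steps counted for the class: a median correction of -3.7 kcal/mol, four in five between -4.4 kcal/mol and -3.0 kcal/mol; this step's correction lies inside that range. To estimate a further step of this class, take 3.7 kcal/mol off its electronic barrier and expect to be within 0.7 kcal/mol, as for at least four in five counted steps. Here: 78.9 kcal/mol less 3.7 kcal/mol leaves 75.2 kcal/mol, against 75.1 kcal/mol computed: 0.1 kcal/mol apart, inside the margin.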